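How much energy does it take to turn this open chain into a ring? The step as drawn is `C[N+:2](=[CH2:8])[C-:9](C#N)[C:6](C1CCC1)=[O:5]>>C[N:2]1[CH2:8][O:5][C:6](C2CCC2)=[C:9]1C#N`. As drawn, from left to right, this step is a ring closure of an acyl azomethine ylide to a 4-oxazoline.

Reading it as a synthetic chemist, I begin at N2, which carries the methyl group and the positive charge. N2 is double-bonded to C8, the methylene end, and single-bonded to C9. C9 carries the negative charge, the cyano group and the acyl carbon C6, and C6 holds O5 and the cyclobutyl ring. The drawn product has no formal charges and holds a five-membered ring. C8-O5 is the new bond. In the drawing, N2-C8 drops to a single bond, C6-O5 drops to a single bond, and C9-C6 rises to a double bond.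

That leaves some plain questions. How close are C8 and O5 at the transition state? Do the redrawn bonds move in a stage of their own? Which way does the charge move on the two atoms that meet?

Bond orders are Wiberg bond orders in the IAO basis and charges are IAO charges, at B3LYP-D3(BJ)/def2-SVP. The optimised saddle point has a C8-O5 distance of 2.05 Å at the transition state, and the finished ring has a C8-O5 distance of 1.45 Å at the product end of the path. At the saddle point the calculation finds a bond order of 0.36 for C8-O5 at the transition state, and C8-O5 has covered 33% of the way to its product bond order. This is an early transition state. The redrawn bonds carry a bond order of 1.46 for N2-C8 at the transition state, a bond order of 1.47 for C6-O5 and a bond order of 1.32 for C9-C6. Along the path the bonds change in one stage.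

On the carbon side, the charge runs from C8 with a charge of -0.19 e at the reactant end of the path to C8 with a charge of -0.03 e at the transition state. On the oxygen side, it runs from O5 with a charge of -0.47 e at the reactant end of the path to O5 with a charge of -0.44 e at the transition state.

Now the climb itself. The level is ωB97M-V/def2-TZVP//B3LYP-D3(BJ)/def2-SVP in the gas phase and the energies are given in electronic energy with zero-point energy, unless something else is named; a barrier is counted from the reactant at its lowest located minimum. This ring closure has to clear a 9.4 kcal/mol barrier in electronic energy with zero-point energy above the reactant at its lowest located minimum at ωB97M-V/def2-TZVP//B3LYP-D3(BJ)/def2-SVP in the gas phase. What does a continuum of acetonitrile do to that height? Going from the gas phase to the SMD (solvation model based on density) continuum model of acetonitrile at B3LYP-D3(BJ)/def2-SVP, in electronic energy, moves the barrier, counted from the reactant at its lowest located minimum, by 0.4 kcal/mol, which counts as about the same. The step ends with a reaction energy of -7.2 kcal/mol in electronic energy with zero-point energy between the separate, relaxed molecules of the two sides at ωB97M-V/def2-TZVP//B3LYP-D3(BJ)/def2-SVP in the gas phase.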